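I start with what is drawn. The reactant is `CC1=NC2N=CC12O`, with labels `C[C:3]1=[N:6][CH:2]2[N:8]=[CH:9][C:1]12O`. Two four-membered rings share one bond, C1-C2. C1 carries the hydroxy group. C2 carries a hydrogen and is bonded to both nitrogens, N6 and N8. C3 bears the methyl group and is doubly bonded to N6. C9 bears a hydrogen and is doubly bonded to N8. The product is `Cc1ncncc1O`, a single six-membered ring with the same substituents on the same atoms.

Which bond has to go? Only one: C1-C2 breaks. No new bond is made between atoms that were apart. The bonds around the rim of the ring keep their partners. I commit to that and move on.

What would one expect from the structures alone? The forecaster reasoned that the product should lie very low in energy, since two small fused rings open into one stabilised ring. It reasoned that such a step should have a transition state that looks like the reactant, so it guessed an early one. The forecaster argued that the fused skeleton would force the opening along a disfavoured mode, and that this would keep a real barrier in place. It thought that the two nitrogens and the hydroxy group on C1 should bring that barrier down somewhat from the all-carbon case. The forecaster reasoned that only one bond breaks and that the pi electrons would rearrange smoothly along with it, so the path should run in one stage.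

Now I walk the path. I need conventions before any value: energies are given in electronic energy at B3LYP-D3(BJ)/def2-SVP in the gas phase, unless something else is named, and a barrier is counted from the minimum at the reactant end of the path. Also, the charges are IAO charges and the bond orders are of Wiberg's kind, in the IAO basis.

I watch the shared bond on the way up. In the calculation, 27% into the stretch of the path in which the bonds change, the electronic energy at B3LYP-D3(BJ)/def2-SVP in the gas phase stands at 8.9 kcal/mol above the minimum at the reactant end of the path; C1-C2 is 1.73 Å long (bond order 0.75).

Where is the top? The climb comes out as a barrier of 11.6 kcal/mol in electronic energy above the minimum at the reactant end of the path at B3LYP-D3(BJ)/def2-SVP in the gas phase. Single points on the same geometries give a barrier of 14.5 kcal/mol in electronic energy above the minimum at the reactant end of the path at ωB97M-V/def2-TZVP//B3LYP-D3(BJ)/def2-SVP in the gas phase. On the height: the blind forecast of 22.0 kcal/mol for the barrier in electronic energy above the minimum at the reactant end of the path at B3LYP-D3(BJ)/def2-SVP in the gas phase lies 10.4 kcal/mol over the calculated value.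

Next I ask where along the bond changes the top sits. The transition state lies at 45% of the stretch of the path in which the bonds change. As for its position, the blind forecast that the transition state would be early does not hold: judged by how far the bond changes have come, the transition state is central.

I go past the top and look at the same two carbons again. Here, 73% into the stretch of the path in which the bonds change, the electronic energy at B3LYP-D3(BJ)/def2-SVP in the gas phase stands at 6.6 kcal/mol above the minimum at the reactant end of the path; C1-C2 is 2.08 Å long (bond order 0.24).

One question is left, the shape of the whole path. The blind forecast that the path would run in one stage holds: the path has a single stage.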